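Student: Which bonds change in `C=C/[CH:1]=[N+:4](/C)[CH2-:5].C[Se][CH:2]=[CH2:7]>>C=C[C@H:1]1[N:4](C)[CH2:5][CH2:7][C@H:2]1[Se]C`, and what does each molecule bring to them?

Tutor: Two bonds have to be made, C1-C2 and C5-C7, and each of the double bonds C1-N4 and C2-C7 drops to a single bond. The step drawn here, read from left to right, is a 1,3-dipolar cycloaddition of an azomethine ylide to an alkene. The left side holds two molecules. One is the azomethine ylide `C=C/[CH:1]=[N+:4](\[CH2-:5])C`, whose reacting chain runs C1, N4, C5. N4 bears a formal positive charge and C5 a formal negative charge. C1 carries a vinyl group, N4 a methyl group, and C5 two hydrogens. The other is the alkene `[CH2:7]=[CH:2][Se]C`, methyl vinyl selenide, whose two alkene carbons are C2 and C7. C2 carries the methylseleno group, and C7 is a methylene end. The right side holds a single molecule, the pyrrolidine `C=C[C@@H:1]1[C@H:2]([Se]C)[CH2:7][CH2:5][N:4]1C`. Its five-membered ring contains C1, N4, C5, C7 and C2, and the ylide's carbon ends are now tied to the two alkene carbons. The formal charges on N4 and C5 are gone, and the product is a neutral amine. C1 and C2 are stereocentres in the product, each drawn with a defined configuration.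

The two reaction energies told here are taken between the separate, relaxed molecules of the two sides, as the product side's energy less the reactant side's; throughout this class two molecules become one; a single level serves throughout, B3LYP-D3(BJ)/def2-SVP in the gas phase, for geometries and harmonic frequencies too. For this step the calculation gives a reaction energy of -58.5 kcal/mol in electronic energy and of -53.3 kcal/mol with zero-point energy: its correction is +5.2 kcal/mol. Every vibration keeps some energy even at absolute zero, its zero-point energy; where two molecules join, part of their translation and rotation turns into new vibrations, which add to the product side's zero-point energy. Class aside, over 22,029 computed steps in which two molecules become one, none larger than 28 non-hydrogen atoms, around a median of +4.5 kcal/mol, four in five of the corrections lie from +3.4 kcal/mol to +5.6 kcal/mol; where no class is known, add 4.5 kcal/mol to the electronic reaction energy and keep a margin of 1.1 kcal/mol. That margin comes from the classes counted, most of them cycloadditions, and holds less often outside them. Counting this class alone, 449 steps give a median correction of +5.2 kcal/mol, four in five between +4.6 kcal/mol and +6.3 kcal/mol; this step lies inside that range. The class's rule gives a further step's reaction energy with zero-point energy as its electronic reaction energy plus 5.2 kcal/mol, give or take 1.1 kcal/mol, that range's farthest reach from its median; such a margin covers the correction alone and says nothing of how accurate either reaction energy is. Worked on this step, the rule by the count of molecules gives -54.0 kcal/mol; computed: -53.3 kcal/mol; 0.7 kcal/mol apart, inside the count's margin of 1.1 kcal/mol. The class's rule on this step: -58.5 kcal/mol plus 5.2 kcal/mol gives -53.3 kcal/mol, which is the computed value to the tenth; of the two the class's rule lands nearer.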